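What does it take for `COC(OC)c1cc(C)[n:8][c:1]([N:3]=[N+:9]=[N-:2])c1>>COC(OC)c1cc(C)[n:8]2[c:1](c1)[n:3][n:9][n:2]2` to get from its left side to its right side, and what does the top of the climb look like?

On seeing the structures, the forecaster pictured the end nitrogen N2 of the side chain bending toward the ring nitrogen N8. Let us read the drawing with that picture in mind. C1 carries the chain N3, N9, N2, and N8 is the ring atom bonded to C1. The new N8-N2 bond is the one drawn bond that forms. The product has a five-membered ring fused to the six-membered ring. As drawn, from left to right, this step is an azide-tetrazole ring closure.

Now follow the forecaster's reasoning toward a barrier. The forecaster reasoned that the lone pair of N8 would act as the nucleophilic end and that N2 would act as the electrophilic end. The forecaster judged that two groups on the ring would matter. A methyl group sits on the carbon next to N8, and a dimethoxymethyl group sits on the ring carbon across from N8. The forecaster expected the methyl group to be pressed against the new ring nitrogen in the product, and it reasoned that this would raise the transition state somewhat. The forecaster argued that the dimethoxymethyl group would withdraw weakly by induction, and that this should make N8 slightly less nucleophilic and nudge the barrier upward. It judged that neither effect would be large, and it guessed a figure for the barrier from that.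

Next came the forming bond. The forecaster pictured the azide rotating until N2 pointed at N8. It expected the transition state to come where the bond would be partly made but still long, and it guessed a distance for that point. The forecaster assumed the closure would be close to thermoneutral, and it concluded that the transition state should lie in the central region.

Now let us turn to the calculation. What follows is electronic energy at ωB97M-V/def2-TZVP on geometries from B3LYP-D3(BJ)/def2-SVP in the gas phase, with each barrier counted from the reactant at its lowest located minimum, wherever nothing else is named. Take the medium around the molecule to begin with. At B3LYP-D3(BJ)/def2-SVP, in electronic energy, the SMD (solvation model based on density) continuum model of acetonitrile in place of the gas phase lowers the barrier, counted from the reactant at its lowest located minimum, by 2.1 kcal/mol. At B3LYP-D3(BJ)/def2-SVP, in electronic energy, the SMD (solvation model based on density) continuum model of toluene in place of the gas phase lowers the barrier, counted from the reactant at its lowest located minimum, by 1.4 kcal/mol. With the medium set aside, one set of structures, the saddle point and the minima on both sides as optimised at B3LYP-D3(BJ)/def2-SVP, gives a barrier in electronic energy above the reactant at its lowest located minimum in the gas phase of 19.7 kcal/mol at B3LYP-D3(BJ)/def2-SVP, 17.0 kcal/mol at B3LYP-D3(BJ)/6-31G(d), 21.9 kcal/mol at M06-2X/6-311+G(d,p), 19.4 kcal/mol at PBE0-D3(BJ)/def2-TZVP and 19.6 kcal/mol at ωB97M-V/def2-TZVP. The blind forecast of 23.0 kcal/mol for the barrier in electronic energy above the reactant at its lowest located minimum at ωB97M-V/def2-TZVP//B3LYP-D3(BJ)/def2-SVP in the gas phase was 3.4 kcal/mol too high.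

The step as a whole comes with a -5.9 kcal/mol reaction energy at ωB97M-V/def2-TZVP//B3LYP-D3(BJ)/def2-SVP in the gas phase, in electronic energy, between the reactant and the product, each at its lowest located minimum. At this level, the closure is more downhill than the nearly thermoneutral step that the forecaster assumed.

Next, look at the structure at the top of the climb. It has a single imaginary frequency of 263i cm-1. That saddle point shows an N8-N2 distance of 2.01 Å at the transition state. The forecast of 1.93 Å for N8-N2 was 0.08 Å too short, which counts as a hit. The path ends with an N8-N2 distance of 1.35 Å at the product end of the path.

To say how far the bonds have come, we need a yardstick: bond orders are Wiberg bond orders in the IAO basis and charges are IAO charges, at B3LYP-D3(BJ)/def2-SVP. Along the path the bonds change in one stage. Start with the two reacting nitrogens. The ring side has N8 with a charge of -0.33 e at the reactant end of the path, then N8 with a charge of -0.20 e at the transition state. The azide end has N2 with a charge of -0.14 e at the reactant end of the path, then N2 with a charge of -0.08 e at the transition state. Now the bonds themselves. The saddle point has N8-N2 with a bond order of 0.43, C1-N3 with a bond order of 1.16 and N9-N2 with a bond order of 2.09. N8-N2 has covered 35% of the way to its product bond order. The blind forecast that the transition state would be central does not hold: the transition state is early.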